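Notes to self on this step: `N#Cc1ccc(/[CH:8]=[CH:6]/[CH2:2][B:1]2OCCO2)cc1>>N#Cc1ccc([C@@H:8]([CH:6]=[CH2:2])[B:1]2OCCO2)cc1`.

The forecaster pictured one concerted move in which B1 would bridge C2 and C8. The step drawn here, read from left to right, is a 1,3-borotropic shift of an allylboron compound.

Reading the drawing with its labels comes next. On the left, B1 is bonded to C2, a methylene carbon, and C2 is bonded to C6. C6 and C8 share the double bond, and C8 carries the ring with the cyano group para to the chain. On the right, B1 sits on C8, which keeps its ring, and the double bond lies between C2 and C6, with C2 now a terminal methylene. Keep the labels straight: C2 is the carbon that starts on boron, C8 the one that ends on it, and C6 stays in the middle, bonded to both. The boronate ring is five-membered, with two oxygens, and it looks the same on both sides. B1-C8 forms and B1-C2 breaks. C2-C6 rises to a double bond and C6-C8 drops to a single bond.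

Now the reasoning from the structures. The forecaster reasoned that the two ring oxygens would donate into the empty p-orbital on boron. That donation should make boron a poorer acceptor and should raise the barrier. The forecaster judged this to be the main influence on the height of the climb. The forecaster reasoned that the aryl ring on C8 should help somewhat by delocalizing partial positive character on the allyl fragment. It expected the cyano group to blunt that help.

For the geometry, the forecaster reasoned that a bridged boron should have both boron-carbon distances stretched. The forecaster expected the benzylic C8 to bear positive character, so the forming bond should still be a little long. The breaking bond to C2 should be stretched to a comparable degree. It should be a touch longer than the forming bond, and the two should be nearly balanced. The forecaster concluded that the transition state should be central.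

What does the path look like? In the calculation, the path runs in one stage, and the saddle point has a single imaginary frequency of 449i cm-1.

On to the energies: the level is ωB97M-V/def2-TZVP//B3LYP-D3(BJ)/def2-SVP in the gas phase and the energies are given in electronic energy, unless something else is named; a barrier is counted from the minimum at the reactant end of the path. The energy balance of the drawn step is a 4.5 kcal/mol reaction energy in electronic energy between the minima at the two ends of the path at ωB97M-V/def2-TZVP//B3LYP-D3(BJ)/def2-SVP in the gas phase.

How high is the climb? The step costs a 40.4 kcal/mol barrier in electronic energy above the minimum at the reactant end of the path at ωB97M-V/def2-TZVP//B3LYP-D3(BJ)/def2-SVP in the gas phase. The blind forecast of 32.0 kcal/mol for the barrier in electronic energy above the minimum at the reactant end of the path at ωB97M-V/def2-TZVP//B3LYP-D3(BJ)/def2-SVP in the gas phase came out 8.4 kcal/mol too low.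

Now the distances, one bond at a time. Computed geometries give B1-C2 at 1.58 Å at the reactant end of the path and B1-C2 at 1.93 Å at the transition state. The forecast of 2.15 Å for B1-C2 came out 0.22 Å too long.

For the bond that boron makes to the benzylic carbon, the optimised structures have B1-C8 at 1.58 Å at the product end of the path and B1-C8 at 1.85 Å at the transition state. The forecast of 2.10 Å for B1-C8 came out 0.25 Å too long.

A note on terms for what comes next: by bond order is meant the Wiberg bond order in the IAO basis, by charge the IAO charge, at B3LYP-D3(BJ)/def2-SVP. The saddle point has B1-C8 with a bond order of 0.48 at the transition state and B1-C2 with a bond order of 0.43. The allyl carbons appear there too, with C2-C6 with a bond order of 1.33 and C6-C8 with a bond order of 1.18.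

As for the motion along the path, B1-C8 makes up 46% of the stretching of the two forming and breaking bonds in the imaginary mode, and B1-C2 makes up 54% of the stretching of the two forming and breaking bonds in the imaginary mode.

How far has each bond come at the saddle point? Here B1-C8 has made 51% of its change in bond order at the transition state, and B1-C2 has made 56% of its change in bond order. On average the two forming and breaking bonds stand at 54% of their change in bond order. The blind forecast that the transition state would be central holds: this is a central transition state.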